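Look at the step as drawn, `CC(=O)OC[C@@H:9]1[O:8][C:6](=O)[C:3]1(C)C>>CC(=O)OC[CH:9]=[O:8].C[C:3](C)=[C:6]=O`: C3-C9 and O8-C6 have to break, and no new bond is made between atoms that were apart. C3-C6 rises to a double bond, and C9-O8 rises to a double bond.

As a synthetic chemist, I read the left side first. The starting material `CC(=O)OC[C@@H:9]1[O:8][C:6](=O)[C:3]1(C)C` has a four-membered ring with one oxygen in it. C3 carries two methyl groups, C6 carries the carbonyl oxygen, and C9 carries a methylene with the ester group on it. The two breaking bonds lie opposite each other in the ring, so it falls into two fragments. One is `CC(=O)OCC=O`, which keeps the ester arm. The other is `CC(C)=C=O`, which keeps the two methyl groups.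

The step drawn here, read from left to right, is a [2+2] cycloreversion of a beta-lactone to a ketene and a carbonyl compound.

The saddle point and the minima on both sides were optimised at B3LYP-D3(BJ)/def2-SVP in gas phase. Every other level here is a single point on those structures. A paper usually hands you one barrier at one level, so the questions are plain. How high is the barrier for this step? How far does that number differ from level to level? And what does the energy of the two separated products come to?

Energies are given in electronic energy at B3LYP-D3(BJ)/def2-SVP in the gas phase, unless something else is named, and a barrier is counted from the reactant at its lowest located minimum.

Three other levels are on hand, and I take the shifts ahead of the barriers. The first of them keeps the basis set of the geometry's own level. In the calculation, set against B3LYP-D3(BJ)/def2-SVP, B3LYP/def2-SVP//B3LYP-D3(BJ)/def2-SVP moves the barrier, counted from the reactant at its lowest located minimum, by 0.9 kcal/mol, which counts as about the same, both in electronic energy in the gas phase. The second swaps the basis set. On the computed energies, set against B3LYP-D3(BJ)/def2-SVP, B3LYP/6-31G(d)//B3LYP-D3(BJ)/def2-SVP moves the barrier, counted from the reactant at its lowest located minimum, by 0.1 kcal/mol, which counts as about the same, both in electronic energy in the gas phase (this shift includes the effect of dropping the dispersion correction). The third keeps that second basis set and takes another functional. By its single-point energies, set against B3LYP-D3(BJ)/def2-SVP, M06-2X/6-31G(d)//B3LYP-D3(BJ)/def2-SVP raises the barrier, counted from the reactant at its lowest located minimum, by 7.0 kcal/mol, both in electronic energy in the gas phase.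

Now the barriers themselves, in the same order, beginning with the level of the geometry. The calculation gives a barrier in electronic energy above the reactant at its lowest located minimum at B3LYP-D3(BJ)/def2-SVP in the gas phase that comes to 55.3 kcal/mol. The first single point yields a barrier in electronic energy above the reactant at its lowest located minimum at B3LYP/def2-SVP//B3LYP-D3(BJ)/def2-SVP in the gas phase that comes to 56.2 kcal/mol. From the second comes a barrier in electronic energy above the reactant at its lowest located minimum at B3LYP/6-31G(d)//B3LYP-D3(BJ)/def2-SVP in the gas phase that comes to 55.4 kcal/mol. The third has a barrier in electronic energy above the reactant at its lowest located minimum at M06-2X/6-31G(d)//B3LYP-D3(BJ)/def2-SVP in the gas phase that comes to 62.4 kcal/mol.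

Now the other end of the step, with the two products apart from each other. The computed figure to start from is a reaction energy in electronic energy between the separate, relaxed molecules of the two sides at B3LYP-D3(BJ)/def2-SVP in the gas phase that comes to 36.0 kcal/mol. The first single point brings a reaction energy in electronic energy between the separate, relaxed molecules of the two sides at B3LYP/def2-SVP//B3LYP-D3(BJ)/def2-SVP in the gas phase that comes to 29.1 kcal/mol. From the second comes a reaction energy in electronic energy between the separate, relaxed molecules of the two sides at B3LYP/6-31G(d)//B3LYP-D3(BJ)/def2-SVP in the gas phase that comes to 29.6 kcal/mol. And the third, closing the set, yields a reaction energy in electronic energy between the separate, relaxed molecules of the two sides at M06-2X/6-31G(d)//B3LYP-D3(BJ)/def2-SVP in the gas phase that comes to 41.0 kcal/mol.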